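Which bonds change in the step `COC/[CH:8]=[CH:1]/[CH2:2][B:7]1OCCO1>>COC[C@@H:8]([CH:1]=[CH2:2])[B:7]1OCCO1`, and how high is its barrier?

C2 is a methylene carbon that bears the boron atom B7, and it stands next to the double bond between C1 and C8. B7 sits in a five-membered ring, where it is bonded to two oxygen atoms that a two-carbon bridge links to each other. C1 bears one hydrogen and C2. C8, the other end of the double bond, bears one hydrogen and a methoxymethyl group, which is a methylene carrying a methoxy group. The double bond is drawn trans, with the methoxymethyl group on C8 across from C2 on C1. Neither structure carries a formal charge.

The step drawn here, read from left to right, is a 1,3-borotropic shift of an allylboron compound.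

One molecule stands on each side of the arrow, and the two are isomers: nothing joins and nothing leaves. Four bonds change, all among the atoms B7, C2, C1 and C8, which make up the boron atom and its three-carbon allyl unit. B7-C8 forms. B7-C2 breaks. C2-C1 rises to a double bond. C1-C8 drops to a single bond. B7 has three neighbours on each side of the arrow: the two ring oxygens and one carbon. The five-membered ring itself is untouched, with its boron-oxygen bonds and its bridge drawn alike on both sides. No hydrogen changes its carbon, and the methoxymethyl group stays on C8. New in the product is a stereocentre at C8, drawn in one configuration, which bears B7, hydrogen, the methoxymethyl group and C1, while C2 is now a terminal methylene end of a vinyl group.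

B3LYP-D3(BJ)/def2-SVP for energies, geometries and harmonic frequencies alike, an ideal gas at 298.15 K and 1 atm; in this class one molecule passes through the saddle point, and barriers count from the reactant at its lowest located minimum.

A Gibbs free energy of activation adds to the electronic barrier the changes in zero-point energy, thermal enthalpy and, times minus the temperature, entropy.

A correction of +2.0 kcal/mol leads from 41.8 kcal/mol in electronic energy to 43.8 kcal/mol in free energy.

The entropy term alone comes to +3.5 kcal/mol: a single molecule keeps its translation and nearly all its rotation on the way to the saddle point.

In the 131 reactions counted for this class the median correction is +2.8 kcal/mol, four in five from +1.4 kcal/mol to +4.1 kcal/mol; here it lies inside that range.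

For a further reaction of the class: its electronic barrier plus 2.8 kcal/mol, margin 1.4 kcal/mol: enough in at least four of five counted reactions.

Here: 41.8 kcal/mol plus 2.8 kcal/mol makes 44.6 kcal/mol, against 43.8 kcal/mol computed: 0.8 kcal/mol apart, inside the margin.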